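Pentafluorophenyl member: `C[N:8]1[C:1](=[O:6])[C:7](=O)[C:4](Cl)=[C:9]1c1c(F)c(F)c(F)c(F)c1F>>C/[N:8]=[C:9](\c1c(F)c(F)c(F)c(F)c1F)[C:4](Cl)=[C:7]=O.[C-:1]#[O+:6]`. 2-chlorophenyl member: `C[N:8]1[C:1](=[O:6])[C:7](=O)[C:4](Cl)=[C:9]1c1ccccc1Cl>>C/[N:8]=[C:9](\c1ccccc1Cl)[C:4](Cl)=[C:7]=O.[C-:1]#[O+:6]`. One class holds both reactions shown: taken from left to right as drawn, either one is a loss of carbon monoxide from a pyrrole-2,3-dione to an imidoylketene.

One change between the two: the group on C9 is pentafluorophenyl in the pentafluorophenyl member and 2-chlorophenyl in the 2-chlorophenyl member. The aryl ring of the pentafluorophenyl group carries fluorine on all five free ring carbons; that of the 2-chlorophenyl group carries one chlorine, on the ring carbon next to the one bonded to C9.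

Left-hand side, each member: one molecule, a five-membered ring running N8, C1, C7, C4, C9, with a methyl group on N8, carbonyl groups at C1 and C7, and a chlorine on C4. Right-hand side: two molecules. One is carbon monoxide, just C1 and O6. The other is an open chain, the imidoylketene, running N8, C9, C4, C7 and ending in the oxygen of C7.

Bond changes, the same in both members: N8-C1 breaks and C1-C7 breaks. N8-C9 rises to a double bond. C7-C4 rises to a double bond. C4-C9 drops to a single bond. C1-O6, a carbonyl double bond on the left-hand side, is the triple bond of carbon monoxide on the right-hand side.

Position of the varied group: on C9 on both sides, so directly on an atom whose bonds change, and next to N8 and C4. On the right-hand side it belongs to the imidoylketene.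

Only the kind of energy changes; level and medium stay B3LYP-D3(BJ)/def2-SVP and the gas phase; a reaction energy is, for both members, the difference between the separate, relaxed molecules of the two sides, left-hand side subtracted from right-hand side; neither kind of energy has structures of its own: structures and harmonic frequencies are those of B3LYP-D3(BJ)/def2-SVP; a difference of 1.0 kcal/mol or less is too close to call; above that, the lower reaction energy is the more negative or less positive one; each free energy is that of ideal gases at 1 atm and 298.15 K; two product molecules have more free motion than the one reactant had, and only the free energy counts that gain of entropy.

In electronic energy the reaction energy of the pentafluorophenyl member is 43.8 kcal/mol and that of the 2-chlorophenyl member 45.9 kcal/mol; the pentafluorophenyl member's reaction energy is the lower of the two, by 2.1 kcal/mol.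

Taken in free energy, the reaction energy is 27.1 kcal/mol in the pentafluorophenyl member's case and 28.8 kcal/mol in the 2-chlorophenyl member's; the two differ by 1.7 kcal/mol, with the pentafluorophenyl member the lower.

Run the 2-chlorophenyl member's reaction forwards and the pentafluorophenyl member's backwards, on paper: the energy of that exchange is the 2-chlorophenyl member's reaction energy less the pentafluorophenyl member's.

The step from electronic energy to free energy changes the reaction energy of the pentafluorophenyl member by -16.7 kcal/mol and that of the 2-chlorophenyl member by -17.1 kcal/mol; that takes the difference from +2.1 kcal/mol to +1.7 kcal/mol: a change of 0.4 kcal/mol.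

From 139 reactions of this class 202 pairs were formed and counted: signs aside, the median is 16.5 kcal/mol for a reaction energy's shift and 0.4 kcal/mol for a difference's change, and 0.8 kcal/mol bounds the change in eight pairs out of ten; of 150 pairs with a lower member in electronic energy, that member is still the lower in free energy in 144, the other one in none, and the call is too close in 6; this pair was itself counted.

Given a further pair from this class, take the difference in free energy to be its value in electronic energy: within 0.8 kcal/mol of that value eight times out of ten; the lower member stays the lower in 144 of 150 pairs that can be ranked; single reaction energies are shifted at least twice as much, 16.5 kcal/mol against 0.4 kcal/mol in the median; the accuracy of the harmonic treatment is not what these counts test.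

This pair's own difference changes by 0.4 kcal/mol between the two settings, within the rule's 0.8 kcal/mol; in electronic energy as in free energy, the lower reaction energy belongs to the pentafluorophenyl member.

How often such an estimate holds was counted on some computed cases of the class; for further cases it may hold less often.

With the geometries unchanged, a better level, ωB97M-V/def2-TZVP, gives electronic reaction energies of +33.5 kcal/mol for the pentafluorophenyl member and +35.8 kcal/mol for the 2-chlorophenyl member.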